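I begin with the bonds in `CCC[c:2]1nc[cH:8][n:4][n:7]1.C1CC1[C:6]#[CH:1]>>CCC[c:2]1nc[cH:8][c:6](C2CC2)[cH:1]1.[N:4]#[N:7]`. C2-C1 forms. C8-C6 forms. C2-N7 breaks. N4-C8 breaks. Now I read the structures. The starting ring has six atoms, and N4 and N7 are bonded to each other in it. C2 carries the propyl chain and is bonded to N7. C8 carries a hydrogen and is bonded to N4. In the alkyne, C6 carries the cyclopropyl group and C1 carries a hydrogen. So C1 takes the place of N7, C6 takes the place of N4, and the new ring again has six atoms. N4 and N7 leave as dinitrogen. That settles the bookkeeping.

The step drawn here, read from left to right, is a Diels-Alder reaction of a triazine or pyridazine with an alkyne in which dinitrogen leaves in the same kinetic step. From the saddle point the path followed at this level leads down to the aromatic ring and dinitrogen and passes the bicyclic adduct's geometry without stopping at a minimum.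

I have three questions. How high is the saddle point above the two molecules? What is the reaction energy? How far do these two numbers differ from one level to the next? I fix the geometries before I answer. The saddle point and the minima on both sides were optimised at B3LYP-D3(BJ)/def2-SVP, and each other level is a single point on those geometries. For everything below, the level is B3LYP-D3(BJ)/def2-SVP in the gas phase, the energies are given in electronic energy and a barrier is counted from the separated molecules, unless something else is named.

I start from the geometry's own level, with a barrier of 19.7 kcal/mol at B3LYP-D3(BJ)/def2-SVP in the gas phase, in electronic energy, above the separated molecules. Across the whole step the calculation finds a -97.5 kcal/mol reaction energy at B3LYP-D3(BJ)/def2-SVP in the gas phase, in electronic energy, between the separate, relaxed molecules of the two sides.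

What about B3LYP/def2-SVP? I write down a barrier of 28.2 kcal/mol at B3LYP/def2-SVP//B3LYP-D3(BJ)/def2-SVP in the gas phase, in electronic energy, above the separated molecules. Beside it I put a -94.5 kcal/mol reaction energy at B3LYP/def2-SVP//B3LYP-D3(BJ)/def2-SVP in the gas phase, in electronic energy, between the separate, relaxed molecules of the two sides. In electronic energy in the gas phase, the change from B3LYP-D3(BJ)/def2-SVP to B3LYP/def2-SVP//B3LYP-D3(BJ)/def2-SVP raises the barrier, counted from the separated molecules, by 8.5 kcal/mol.

I change the basis set now: what does B3LYP/6-31G(d) give? I note a barrier of 27.0 kcal/mol at B3LYP/6-31G(d)//B3LYP-D3(BJ)/def2-SVP in the gas phase, in electronic energy, above the separated molecules. The overall step carries a -94.7 kcal/mol reaction energy at B3LYP/6-31G(d)//B3LYP-D3(BJ)/def2-SVP in the gas phase, in electronic energy, between the separate, relaxed molecules of the two sides. In electronic energy in the gas phase, the change from B3LYP-D3(BJ)/def2-SVP to B3LYP/6-31G(d)//B3LYP-D3(BJ)/def2-SVP raises the barrier, counted from the separated molecules, by 7.3 kcal/mol.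

I move to another name: what does M06-2X/def2-TZVP give? Here I have a barrier of 23.6 kcal/mol at M06-2X/def2-TZVP//B3LYP-D3(BJ)/def2-SVP in the gas phase, in electronic energy, above the separated molecules. The two sides are separated by a -98.6 kcal/mol reaction energy at M06-2X/def2-TZVP//B3LYP-D3(BJ)/def2-SVP in the gas phase, in electronic energy, between the separate, relaxed molecules of the two sides. In electronic energy in the gas phase, the change from B3LYP-D3(BJ)/def2-SVP to M06-2X/def2-TZVP//B3LYP-D3(BJ)/def2-SVP raises the barrier, counted from the separated molecules, by 3.9 kcal/mol.

I finish with ωB97X-D/6-311+G(d,p). I record a barrier of 24.3 kcal/mol at ωB97X-D/6-311+G(d,p)//B3LYP-D3(BJ)/def2-SVP in the gas phase, in electronic energy, above the separated molecules. The overall step comes with a -98.8 kcal/mol reaction energy at ωB97X-D/6-311+G(d,p)//B3LYP-D3(BJ)/def2-SVP in the gas phase, in electronic energy, between the separate, relaxed molecules of the two sides. In electronic energy in the gas phase, the change from B3LYP-D3(BJ)/def2-SVP to ωB97X-D/6-311+G(d,p)//B3LYP-D3(BJ)/def2-SVP raises the barrier, counted from the separated molecules, by 4.6 kcal/mol.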